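The trifluoromethoxy member: `C[C:2]1=[CH:8][C@@H:6](OC(F)(F)F)[O:5]1>>C[C:2](/[CH:8]=[CH:6]/OC(F)(F)F)=[O:5]`

The 4-pyridyl member: `C[C:2]1=[CH:8][C@@H:6](c2ccncc2)[O:5]1>>C[C:2](/[CH:8]=[CH:6]/c1ccncc1)=[O:5]`

The two reactions drawn here belong to one class: read from left to right, each is a four-electron ring opening of a 2H-oxete.

Same in both: a four-membered ring made of O5, C2, C8 and C6, with a methyl group on C2, a double bond between C2 and C8, and one hydrogen on C6, the stereocentre as drawn. The one bond that breaks is O5-C6, so the ring opens. No new bond forms between atoms that were apart. Along the remaining chain, O5-C2 rises to a double bond, C8-C6 rises to a double bond, and C2-C8 drops to a single bond.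

The one thing changed is the group on C6, and C6 is itself a reacting atom: it loses its bond to O5. In the trifluoromethoxy member, the group is joined to C6 through its oxygen, which carries a carbon with three fluorines. In the 4-pyridyl member, it is joined through a carbon of a six-membered ring, the carbon opposite the ring nitrogen. Each product is an open-chain methyl ketone: O5 is double-bonded to C2, and across the C8-C6 double bond, C2 and the group on C6 stand trans.

Electronic energy and the gas phase apply to every barrier here; each structure is the one optimised at B3LYP-D3(BJ)/def2-SVP, whatever the level of its energy; gaps of 1.0 kcal/mol or less are left uncalled; a barrier means, for both members, the height above the reactant at its lowest located minimum.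

The trifluoromethoxy member's barrier stands at 18.0 kcal/mol and the 4-pyridyl member's at 20.0 kcal/mol at B3LYP/def2-SVP; between the two lies a gap of 2.0 kcal/mol, the trifluoromethoxy member being the lower.

At B3LYP-D3(BJ)/def2-SVP the calculation gives 17.9 kcal/mol for the trifluoromethoxy member and 19.9 kcal/mol for the 4-pyridyl member: the two lie 2.0 kcal/mol apart, and the trifluoromethoxy member has the lower barrier.

With the change of level the trifluoromethoxy member's barrier moves by -0.1 kcal/mol and the 4-pyridyl member's by -0.1 kcal/mol: taken as the 4-pyridyl member's barrier less the trifluoromethoxy member's, the gap is +2.0 kcal/mol before the change and after, the same to the tenth.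

Taking the counted pairs of the class together, 368 pairs of 264 reactions, by size, the median move is 0.5 kcal/mol for a barrier and 0.2 kcal/mol for a gap, and eight gaps of ten move by 0.4 kcal/mol or less; 294 of the pairs have a gap that is called at B3LYP/def2-SVP: at B3LYP-D3(BJ)/def2-SVP the order is kept in 290 of these, turned round in none and too close to call in 4; this pair is among those counted.

If a further pair of this class is in question, carry the gap over from B3LYP/def2-SVP to B3LYP-D3(BJ)/def2-SVP unchanged and allow 0.4 kcal/mol, which covers eight cases of ten; the barriers themselves move at least twice as far: 0.5 kcal/mol in the median against 0.2 kcal/mol; what is counted is what the change of level does to a pair's gap, not the error of either level.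

Here the gap moves by 0.0 kcal/mol, which is within the allowance of 0.4 kcal/mol; the pair's order holds: the trifluoromethoxy member has the lower barrier at B3LYP/def2-SVP and at B3LYP-D3(BJ)/def2-SVP.

How often such an estimate holds was counted on some computed cases of the class; for further cases it may hold less often.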